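Which bonds are made and broken in `CC(=O)[N-:6][N+:7](C)=[CH2:1].[CH2:4]=[CH2:8]>>CC(=O)[N:6]1[N:7](C)[CH2:1][CH2:4][CH2:8]1`, and what sits at each reacting atom?

As drawn, from left to right, this step is a 1,3-dipolar cycloaddition of an azomethine imine to an alkene.

Two bonds form: C1-C4 and N6-C8. C1-N7 drops to a single bond, and C4-C8 drops to a single bond. The azomethine imine is an open chain of three reacting atoms, N6, N7 and C1. N6 carries the formal negative charge and an acetyl group. N7, in the middle, carries the formal positive charge and a methyl group. C1 is a methylene end with two hydrogens. Ethene brings two methylene carbons, C4 and C8, each with two hydrogens and no substituent. The product is neutral, with a five-membered ring of two nitrogens and three methylene carbons.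

The geometries are those optimised in the gas phase, and a solvent model enters by single-point energies on them; the barriers told here are electronic energies, all at B3LYP-D3(BJ)/def2-SVP; as its zero a barrier has the separated molecules.

From a conductor-like polarizable continuum model of acetonitrile to the SMD (solvation model based on density) continuum model of acetonitrile this step's barrier goes from 7.4 kcal/mol to 6.3 kcal/mol: the change of model shifts the barrier by -1.1 kcal/mol.

Across the 247 steps counted in this class, eight of ten shifts lie from -1.2 kcal/mol to -0.4 kcal/mol, around a median of -0.7 kcal/mol; this step, itself counted, lies within that span.

Should a further step of the class come up, the estimate of the barrier in the SMD model of acetonitrile is the value in the conductor-like model of acetonitrile less 0.7 kcal/mol; the margin that goes with the estimate is 0.5 kcal/mol, the farthest that the span runs from its median; the margin tells how well the one model's barrier can stand in for the other's, nothing on either model's accuracy; the margin of this class is larger than half of its median shift (0.5 kcal/mol against 0.7 kcal/mol): in eight of ten counted steps the barrier shifts the same way, by -1.2 kcal/mol at one end and -0.4 kcal/mol at the other.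

On the present step 7.4 kcal/mol less 0.7 kcal/mol comes out at 6.7 kcal/mol, while the SMD model of acetonitrile gives 6.3 kcal/mol, and that leaves 0.4 kcal/mol, inside the margin; the barrier in the conductor-like model of acetonitrile, left as it is, lies 1.1 kcal/mol from the value computed in the SMD model of acetonitrile.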